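When `C[S:9][OH:3]` adds across `Brc1ccc(C[C:5]#[CH:7])cc1`, O3-H3 breaks, and H3 and S9 each form a new bond to one of the two carbons C5 and C7. The two carbons are distinct as drawn: C5 carries the methylene group that leads to the bromophenyl ring, while C7 carries a hydrogen of its own. The methyl group on S9 and the bromophenyl ring stand outside the bonds that change.

The assignment of sulfur and hydrogen to these two carbons gives a fork with two arms. On one arm, `Brc1ccc(C[C:5]#[CH:7])cc1.C[S:9][OH:3]>>C[S@:9](/[CH:7]=[CH:5]/Cc1ccc(Br)cc1)=[O:3]`, C7-S9 forms, C5-H3 forms and O3-H3 breaks. The result is `C[S@@:9](=[O:3])/[CH:7]=[CH:5]/Cc1ccc(Br)cc1`, in which C7 holds sulfur and its own hydrogen, while C5 holds the former H3 and the methylene group. On the other arm, `Brc1ccc(C[C:5]#[CH:7])cc1.C[S:9][OH:3]>>C[S@@:9]([C:5](Cc1ccc(Br)cc1)=[CH2:7])=[O:3]`, C5-S9 forms, C7-H3 forms and O3-H3 again breaks. The result is `[CH2:7]=[C:5](Cc1ccc(Br)cc1)[S@:9](C)=[O:3]`, in which C5 holds sulfur and the methylene group, while C7 is a terminal methylene end carrying the former H3 and its own hydrogen. In both products C5-C7 is drawn as a double bond where the reactant has a triple bond, and O3 stays on S9, with O3-S9 going from a single to a double bond. These two arms are called here the C7-S9 path and the C5-S9 path.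

Several questions are open. How far has the hydrogen transfer come at each saddle point? Do the two products differ in energy? What barrier does each path have? And what charge do the two carbons carry at each transition state?

For the description of the saddle points, the bond orders are of Wiberg's kind, in the IAO basis and the charges are IAO charges, at B3LYP-D3(BJ)/def2-SVP. On the C7-S9 path, H3 has to leave O3 for C5, and the question is how the two bonds to H3 compare at the saddle point. At the transition state of the sulfur at less substituted carbon path, O3-H3 and C5-H3 are about equally far along. On the C5-S9 path, H3 has to leave O3 for C7, and the same question applies. At the transition state of the sulfur at more substituted carbon path, O3-H3 and C7-H3 are about equally far along. Seen along the reaction coordinate, the transition state is central in both paths.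

With the saddle points described, the energies can enter. The level here is ωB97M-V/def2-TZVP//B3LYP-D3(BJ)/def2-SVP in the gas phase and the kind of energy electronic energy, save where another is named; a barrier is measured from the separated molecules. The products come before the barriers, and in the calculation the reaction energy in electronic energy between the separate, relaxed molecules of the two sides at ωB97M-V/def2-TZVP//B3LYP-D3(BJ)/def2-SVP in the gas phase on the sulfur at less substituted carbon path, -32.6 kcal/mol, and that on the sulfur at more substituted carbon path, -32.6 kcal/mol, are about the same.

Now the barriers themselves. Across the two transition states, going from the sulfur at less substituted carbon path to the sulfur at more substituted carbon path lowers the barrier in electronic energy above the separated molecules at ωB97M-V/def2-TZVP//B3LYP-D3(BJ)/def2-SVP in the gas phase by 5.5 kcal/mol, from 15.5 kcal/mol to 10.0 kcal/mol. With both figures standing, the sulfur at more substituted carbon path is favoured over the sulfur at less substituted carbon path, of the paths computed.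

Where do the two saddle points part? Several measures are shared: the two paths are about the same in the mean share of their change in bond order that the three forming and breaking bonds have made, the charge on S9, the charge on O3, the charge on H3 and the synchronicity, all at the transition state. What remains to compare is the charge on the two carbons of the former triple bond. On the C7-S9 path, the carbon taking sulfur shows a charge of -0.21 e on C7 at the transition state of the sulfur at less substituted carbon path, and the carbon taking hydrogen shows a charge of -0.17 e on C5. On the C5-S9 path, the carbon taking sulfur shows a charge of -0.03 e on C5 at the transition state of the sulfur at more substituted carbon path, and the carbon taking hydrogen shows a charge of -0.36 e on C7. A second pair of barrier values stands beside the first: the barrier in electronic energy above the separated molecules at B3LYP-D3(BJ)/def2-SVP in the gas phase on the sulfur at less substituted carbon path, 8.7 kcal/mol, is higher than that on the sulfur at more substituted carbon path, 3.6 kcal/mol.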